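`COC(=O)[C:3]1=[C:7](C)[CH2:5][S@@:6](=O)[O:4][CH2:1]1>>COC(=O)[C:3]([C:7](C)=[CH2:5])=[CH2:1].O=[S:6]=[O:4]`

`COc1ccccc1[C:3]1=[C:7](C)[CH2:5][S@:6](=O)[O:4][CH2:1]1>>COc1ccccc1[C:3]([C:7](C)=[CH2:5])=[CH2:1].O=[S:6]=[O:4]`

The pair shown is made of two reactions of a single class: each time, from left to right as drawn, a retro-hetero-Diels-Alder loss of sulfur dioxide from a sultine to a diene.

The group on C3 is what changes between the two structures: the methoxycarbonyl member has a methoxycarbonyl group there, the 2-methoxyphenyl member a 2-methoxyphenyl group. On the left-hand side of each reaction stands one molecule, a six-membered ring made up of C3, C7, C5, S6, O4 and C1, with a second oxygen on S6 outside the ring. On the right-hand side stand two molecules: sulfur dioxide, which holds S6, O4 and that second oxygen, and an open-chain diene with the carbon chain C1, C3, C7, C5.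

The bond changes are the same in both members. C5-S6 breaks and C1-O4 breaks. Those two bonds are the only links between the sulfur dioxide atoms and the carbon chain, so the right-hand side has two separate molecules. C5-C7 and C3-C1 are single bonds on the left and double bonds on the right. C7-C3 is a double bond on the left and a single bond on the right. O4-S6 is a single bond on the left and a double bond on the right.

The changed group sits on C3 on both sides, directly on an atom whose bonds change: C3 is the atom shared by C3-C1 and C7-C3. On the right-hand side, C3 is an inner carbon of the diene. The broken bonds lie further off: C1-O4 starts one atom away from C3, and C5-S6 two atoms away.

Right-hand side less left-hand side, taken between the separate, relaxed molecules of the two sides: that is either member's reaction energy; the level B3LYP-D3(BJ)/def2-SVP and electronic energy are common to the four reaction energies; the structures of reactants and products were optimised once, in the gas phase, and both media use them; lower means more negative or less positive, and a lower member is named only where the two differ by more than 1.0 kcal/mol.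

The methoxycarbonyl member has a reaction energy of 16.9 kcal/mol in the gas phase, the 2-methoxyphenyl member one of 18.4 kcal/mol: a difference of 1.5 kcal/mol, and the methoxycarbonyl member lies lower.

Taken in a conductor-like polarizable continuum model of acetonitrile, the reaction energy is 18.3 kcal/mol in the methoxycarbonyl member's case and 18.7 kcal/mol in the 2-methoxyphenyl member's; neither is named as the lower, since 0.4 kcal/mol is too close to call.

The 2-methoxyphenyl member's reaction energy less the methoxycarbonyl member's equals the energy of an exchange on paper, in which the 2-methoxyphenyl member's reaction runs forwards and the methoxycarbonyl member's backwards.

Putting the conductor-like model of acetonitrile in place of the gas phase shifts the methoxycarbonyl member's reaction energy by +1.4 kcal/mol and the 2-methoxyphenyl member's by +0.3 kcal/mol: the difference goes from +1.5 kcal/mol to +0.4 kcal/mol, a change of 1.1 kcal/mol.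

In this class, where 306 pairs of 266 reactions are counted, this change of medium shifts a reaction energy by 0.6 kcal/mol and the difference within a pair by 0.3 kcal/mol, median sizes; in eight pairs out of ten the difference changes by at most 0.7 kcal/mol; a lower member can be named in the gas phase in 159 pairs: in the conductor-like model of acetonitrile the same member is lower in 140, the other in none, and the call is too close in 19; this pair was itself counted for the class.

If a further pair from the class is to be judged, no correction is applied: the difference in the gas phase is taken over in the conductor-like model of acetonitrile, and eight times out of ten that misses by 0.7 kcal/mol or less; the ranking is kept in 140 of 159 ranked pairs; single reaction energies are shifted at least twice as much, 0.6 kcal/mol against 0.3 kcal/mol in the median; the 0.7 kcal/mol reflects how the differences scatter, not how accurate the continuum model is.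

For this pair the rule is off by 1.1 kcal/mol, a miss outside the 0.7 kcal/mol that covers eight pairs in ten; the methoxycarbonyl member lies lower in the gas phase, while in the conductor-like model of acetonitrile no lower member can be named.

How often such an estimate holds was counted on some computed cases of the class; for further cases it may hold less often.

Oxidised sulfur needs a larger basis than def2-SVP. On the same geometries the more reliable ωB97M-V/def2-TZVP gives gas-phase reaction energies of +9.9 kcal/mol for the methoxycarbonyl member and +11.7 kcal/mol for the 2-methoxyphenyl member.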